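Seeing `c12OC[C@H]([C@@]([O-:10])([NH+:4]3CCCC3)OCC(F)(F)F)c2cc(cc1C(=O)c1sccc1)Cl.c1cc[c:9](=[O:6])[nH:3]c1>>O1c2c(C(=O)c3cccs3)cc(cc2[C@@H]([C@](OCC(F)(F)F)([N:4]2CCCC2)[OH:10])C1)Cl.[OH:6][c:9]1[n:3]cccc1`, the forecaster thought that a charge-separated substrate in the gas phase would be a high-energy, very reactive state. In the substrate N4 carries H4 and a positive formal charge, while O10, on the same carbon, carries a negative one. The same carbon also bears the trifluoroethoxy group. In the pyridone H3 stands on N3, and O6 is doubly bonded to C9. As drawn, O10-H3 and H4-O6 form, N4-H4 and N3-H3 break, and O6-C9 drops to a single bond. The change drawn is a proton relay via 2-pyridone which converts a zwitterionic tetrahedral adduct into the neutral one.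

How high does the barrier lie, and what do the two new bonds measure at the saddle point? The forecaster argued that two oxygens on one carbon would make the ammonium a strong acid. It judged the alkoxide only modestly tamed by the trifluoroethoxy group. The forecaster expected short, strong contacts between substrate and pyridone, so the protons should need little heavy-atom reorganisation. It concluded that the barrier would arise mostly from the need to move two protons in a coordinated way. For the lengths, the forecaster reasoned that the basic alkoxide pulling on H3 would be the strongest driving force. H3 should then sit closer to O10 than to N3. The forecaster pictured the pyridone gaining anionic character as H3 left, and it inferred that O6 would become strongly basic. H4 should then belong mainly to N4, and its contact with O6 should be compressed.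

OrbMol v2 (a neural network potential) provided the energies and coordinates. For all that comes next, gas-phase electronic energy is meant, counted from the reactant-side minimum; in that minimum the molecules lie together as one complex. For this step the calculation shows a 4.4 kcal/mol barrier. The blind guess of 3.0 kcal/mol for the barrier was 1.4 kcal/mol too low. The step itself comes to a 0.0 kcal/mol reaction energy, between the minima at either end, where the products remain together as one complex. The barrier starts from one arrangement and conformer of the partners, and a lower one may exist.

Now the geometries. The reactants show N4-H4 at 1.04 Å in the path's first minimum and an N3-H3 distance of 1.05 Å at the path's reactant end. The transition state shows O10-H3 measuring 1.15 Å in the transition state. The forecast of 1.20 Å for O10-H3 proved 0.05 Å too long. The product shows O10-H3 measuring 0.99 Å in the path's last minimum.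

Back at the saddle point, of the two bonds that break, N4-H4 at the saddle, 1.09 Å, is shorter than N3-H3, 1.36 Å. GFN2-xTB provided the bond orders, of Wiberg's kind. Around H3, the computed structure shows a bond order of 0.51 for O10-H3 in the transition state and a bond order of 0.36 for N3-H3. Around H4, it has a bond order of 0.71 for N4-H4 and a bond order of 0.19 for H4-O6. The carbon-oxygen bond of the pyridone shows a bond order of 1.38 for O6-C9.

The remaining question concerns the contact of H4 with O6. In the product, the former H4 sits on O6 with H4-O6 of length 1.01 Å at the path's end. For that same pair of atoms, the transition state has H4-O6 measuring 1.50 Å in the transition state. The guess of 1.40 Å for H4-O6 came out 0.10 Å too short. The potential aims to copy ωB97M-V in def2-TZVPD. A shift fitted to DFT on steps of this kind lowered the energy of the saddle point by three tenths of a kcal/mol. Zero-point energy is missing from the electronic energies, while a hydrogen moves in this step.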